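`COC(=O)[C:2](S(C)(=O)=O)=[N+:5]=[N-:8].N#CC[C:1]#[CH:9]>>COC(=O)[C@@:2]1(S(C)(=O)=O)[N:5]=[N:8][CH:9]=[C:1]1CC#N`

`COC(=O)[C:2](S(C)(=O)=O)=[N+:5]=[N-:8].c1coc([C:1]#[CH:9])c1>>COC(=O)[C@@:2]1(S(C)(=O)=O)[N:5]=[N:8][CH:9]=[C:1]1c1ccco1`

The two reactions shown share their class: either one, taken from left to right as drawn, is a 1,3-dipolar cycloaddition of a diazo compound to an alkyne.

The cyanomethyl member and the 2-furyl member share one left-hand molecule, `COC(=O)[C:2](=[N+:5]=[N-:8])S(C)(=O)=O`, in which C2 carries a methyl ester group and a methylsulfonyl group and is joined through N5 to the terminal nitrogen N8. Beside it stands a terminal alkyne, `[CH:9]#[C:1]CC#N` in the cyanomethyl member and `[CH:9]#[C:1]c1ccco1` in the 2-furyl member, whose triple bond links C1 to the hydrogen-bearing C9. The right-hand side of each reaction is a single molecule, `COC(=O)[C@@:2]1(S(C)(=O)=O)[N:5]=[N:8][CH:9]=[C:1]1CC#N` for the cyanomethyl member and `COC(=O)[C@@:2]1(S(C)(=O)=O)[N:5]=[N:8][CH:9]=[C:1]1c1ccco1` for the 2-furyl member, with a five-membered ring of C2, N5, N8, C9 and C1. Two bonds stand there that the left-hand side lacks: C2-C1 and N8-C9. C2-N5 drops to a single bond, and C1-C9, a triple bond on the left, is a double bond on the right. No connection between two atoms is gone. N5 carries a formal positive charge and N8 a formal negative charge on the left, and the right-hand side has neither. The one group that is changed is the substituent on C1: a cyanomethyl group, bound through its methylene carbon, in the cyanomethyl member, and a 2-furyl group, bound through the ring carbon next to its ring oxygen, in the 2-furyl member. On the left-hand side this group sits on C1, one end of the triple bond; on the right-hand side it sits on the same atom, a ring carbon that holds the new bond to C2 and the double bond to C9.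

The same structures, those optimised at B3LYP-D3(BJ)/def2-SVP, are used at both levels; both reaction energies are defined alike: the difference between the separate, relaxed molecules of the two sides, with the left-hand side subtracted; two reaction energies within 1.0 kcal/mol of each other are too close to call; otherwise the more negative one is named as the lower; the four reaction energies are electronic energies, computed for the gas phase. The reaction energies at B3LYP/def2-SVP are -44.7 kcal/mol (the cyanomethyl member) and -45.2 kcal/mol (the 2-furyl member): a difference of 0.5 kcal/mol, too close to call. The cyanomethyl member has a reaction energy of -54.9 kcal/mol at B3LYP-D3(BJ)/def2-SVP, the 2-furyl member one of -56.4 kcal/mol: a difference of 1.5 kcal/mol, and the 2-furyl member lies lower. On paper, the 2-furyl member's reaction forwards and the cyanomethyl member's backwards add up to an exchange, whose energy is the 2-furyl member's reaction energy less the cyanomethyl member's. The step from B3LYP/def2-SVP to B3LYP-D3(BJ)/def2-SVP changes the reaction energy of the cyanomethyl member by -10.2 kcal/mol and that of the 2-furyl member by -11.2 kcal/mol; that takes the difference from -0.5 kcal/mol to -1.5 kcal/mol: a change of 1.0 kcal/mol. For this class the count runs over 329 pairs, which draw on 315 reactions: one reaction energy shifts by 6.8 kcal/mol and a pair's difference by 0.7 kcal/mol (median sizes); in eight pairs out of ten the difference changes by 1.7 kcal/mol at most; of 241 pairs with a lower member at B3LYP/def2-SVP, that member is still the lower at B3LYP-D3(BJ)/def2-SVP in 218, the other one in 5, and the call is too close in 18; the pairs counted for the class include this pair. For one more pair from the class, the difference at B3LYP/def2-SVP is kept as the estimate at B3LYP-D3(BJ)/def2-SVP, with 1.7 kcal/mol either way covering eight cases out of ten; the ranking is kept in 218 of 241 ranked pairs; single reaction energies are shifted at least twice as much, 6.8 kcal/mol against 0.7 kcal/mol in the median; agreement between the two settings is counted; the accuracy of either level is a separate matter. Carried over unchanged, this pair's difference would be off by 1.0 kcal/mol, within the 1.7 kcal/mol allowed; and a ranking is possible at B3LYP-D3(BJ)/def2-SVP (the 2-furyl member lower) but not at B3LYP/def2-SVP.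

How often such an estimate holds was counted on some computed cases of the class; for further cases it may hold less often.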